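Start with the groups around the reacting atoms, and keep the step as drawn in front of you: `C[C:10]([CH3:5])=[CH:7][C-:8](C)[N+:6]#[C:9]c1cccc(F)c1>>C[C:10](=[CH2:5])/[CH:7]=[C:8](C)\[N:6]=[CH:9]\c1cccc(F)c1`. The step drawn here, read from left to right, is a [1,6] shift of hydrogen from a methyl group, cis to the dipole on the far carbon of the vinyl group, to the nitrile carbon of a C-vinyl nitrile ylide, giving a 2-azatriene. What do you find at each atom of the reactant? C10 carries two methyl groups. One of them is C5, and H5 is one of its three hydrogens. C10 also has a double bond to C7, which bears one hydrogen. A single bond joins C7 to C8, and C8 bears a methyl group and the formal negative charge. N6 is attached to C8, carries the formal positive charge and has a triple bond to C9. What sits on C9? You find an aryl ring there, with fluorine in the meta position, and no hydrogen. Now count along the chain C5, C10, C7, C8, N6, C9: you have six atoms, and the atoms that exchange H5 stand at its two ends. Which bonds change? H5-C5 breaks and H5-C9 forms. C5-C10 rises to a double bond, C10-C7 drops to a single bond, and C7-C8 rises to a double bond. And what is new in the product? C5 is now a methylene end, C9 bears the former H5 beside the aryl ring, the triple bond of the reactant appears as a double bond to C9, and the molecule is drawn neutral, with both formal charges gone.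

Measured from the reactant at its lowest located minimum, the two barriers share one level, B3LYP-D3(BJ)/def2-SVP in the gas phase, which also gave geometries and harmonic frequencies; in this class one molecule passes through the saddle point. The zero-point energy is the vibrational energy left at absolute zero; the saddle point's share less the starting point's is added to the electronic barrier. A correction of -2.5 kcal/mol leads from this step's barrier of 10.5 kcal/mol in electronic energy to 8.0 kcal/mol with zero-point energy. In the 166 steps counted for this class the median correction is -2.2 kcal/mol, four in five from -2.5 kcal/mol to -2.0 kcal/mol; this step's correction lies at the lower end of that range. Once 2.2 kcal/mol was taken off, the electronic barrier came within the margin, 0.3 kcal/mol, of the barrier with zero-point energy in at least four of five counted steps; estimate a further step likewise. Here: 10.5 kcal/mol less 2.2 kcal/mol leaves 8.3 kcal/mol, against 8.0 kcal/mol computed: 0.3 kcal/mol apart, inside the margin.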